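Which bonds change in the step drawn below, how far have they changed at its saddle point, and what does that saddle point cost?

The step is `Cc1cc(Cl)c(NC(=O)N(Cc2ccc(Oc3ccc(F)cc3)cc2)C2CCCCCC2)c([S@@:1]([CH2:5][CH:6]=[CH2:4])=[O:9])n1>>c1cc(F)ccc1Oc1ccc(cc1)CN(C1CCCCCC1)C(=O)Nc1c(Cl)cc(C)nc1[S:1][O:9][CH2:4][CH:6]=[CH2:5]`.

In the reactant, S1 carries O9, the methylene carbon C5 and a carbon of the pyridine ring; C5 is joined to C6, and C6 is double-bonded to the terminal carbon C4. In the product, S1 keeps O9 and the ring carbon, O9 carries C4, and C5 is now the terminal carbon, double-bonded to C6. One bond forms, C4-O9, and one breaks, C5-S1. S1-O9 drops to a single bond, C4-C6 drops to a single bond, and C6-C5 becomes a double bond. In kind, the step is a [2,3]-sigmatropic shift of an allyl sulfoxide.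

The ring carbon bearing S1 stands between the ring nitrogen and the carbon that carries the urea nitrogen. The chlorine is on the ring carbon next to that urea-bearing carbon, and the methyl group is on the ring carbon next to the ring nitrogen. The urea's other nitrogen carries a seven-membered carbon ring and a benzyl group with a fluorophenoxy substituent.

How long are C4-O9 and C5-S1 in the transition state? The optimised structure shows C4-O9 measuring 2.03 Å and C5-S1 at 2.42 Å in the transition structure. Beside these lengths stand C5-S1 measuring 1.83 Å in the path's first minimum and C4-O9 measuring 1.45 Å at the path's end.

How much bonding do the reacting atoms share there? As to how far the bonds have changed, bond orders are Wiberg values, taken from GFN2-xTB. The saddle point shows a C4-O9 bond order of 0.31 at the saddle and a C5-S1 bond order of 0.38. For the bonds whose drawn multiplicity changes, it shows an S1-O9 bond order of 1.55, a C6-C5 bond order of 1.48 and a C4-C6 bond order of 1.47.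

What does this arrangement cost, and where does the step finish? On the energies, values are gas-phase electronic energy, counted from the reactant-side minimum, save where noted. A neural network potential named OrbMol v2 provided both energies and geometries. The calculation assigns the step a barrier that comes to 25.6 kcal/mol. Its balance is a reaction energy that comes to 1.4 kcal/mol between the path's two minima. One starting conformer underlies the barrier. The potential aims to copy ωB97M-V/def2-TZVPD. To agree with DFT on steps of this kind, the energy of the saddle point was lowered by three tenths of a kcal/mol.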